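We begin at the board with what stands around the reacting atoms in `C1C(C[C@]23[C@@]1(C[C@@H](C3)OC(N(C[CH:6]=[CH2:2])c1c(ccc([c:8]1)C)OC)=O)CCCC2)=O>>O=C(N1c2c(ccc([c:8]2[CH2:2][CH:6]C1)C)OC)O[C@H]1C[C@]23CCCC[C@]3(C1)CC(=O)C2`. C8 is a ring carbon with no hydrogen drawn, and it carries the radical. On one side of C8 sits the ring carbon bearing the methyl group, and on the other sits the ring carbon bearing nitrogen. The methoxy group stands on the next ring carbon beyond the nitrogen-bearing one. The nitrogen carries the allyl group and the carbamate, whose oxygen is tied to the polycyclic ketone. In the allyl group, C6 is the inner alkene carbon and C2 the terminal methylene carbon.

The reaction is a six-membered ring closure by an aryl radical onto an allyl group.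

In the drawing, C2-C8 forms and C2-C6 turns into a single bond. In the product, C6 bears the radical.

One would expect a very reactive aryl radical here, and the swap of a carbon-carbon pi bond for a strong sigma bond should keep the barrier down. The forecaster reasoned that the tether should lift the barrier above that of a typical intermolecular aryl addition. The forecaster pictured an early transition state. It reasoned that the forming bond should stay long, and that the ring geometry should make it slightly tighter than in an unconstrained addition.

Now the structures themselves. In the reactant the alkene carbons show C2-C6 of length 1.32 Å at the start of the path. The transition state has C2-C8 at 2.31 Å in the transition state and C2-C6 at 1.35 Å in the transition structure. The forecast of 2.30 Å for C2-C8 proved 0.01 Å too short. In the product we find C2-C8 measuring 1.51 Å at the product end and C2-C6 at 1.49 Å at the path's product end.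

How high is the climb? Values are gas-phase electronic energy, measured from the reactant-side minimum. The energies and geometries were produced by a neural network potential, OrbMol v2. For this closure the computation shows a barrier of 5.6 kcal/mol. The blind guess of 8.0 kcal/mol for the barrier lay 2.4 kcal/mol too high. For the whole step we arrive at a reaction energy of -37.3 kcal/mol between the path's two minima. The path started from a single starting conformer. The potential was fitted to ωB97M-V in def2-TZVPD.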